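Student: How should I read this step from the structures, `[CH:5]#[N+:9][S-:7].CN(C)C(=O)[CH:1]=[C:3](C)C>>CN(C)C(=O)[C@@H:1]1[S:7][N:9]=[CH:5][C:3]1(C)C`, and how do I follow it along its path?

Tutor: Let us begin with what the drawing tells us, group by group. One partner is `[CH:5]#[N+:9][S-:7]`. It is a chain of three heavy atoms: C5 carries one hydrogen and is drawn with a triple bond to N9, and N9 is joined to S7. N9 is drawn with a plus sign and S7 with a minus sign, and the two ends of the chain are C5 and S7. The other partner is `CN(C)C(=O)[CH:1]=[C:3](C)C`. Its double bond joins C1 and C3. C1 carries one hydrogen and the dimethylamide group, attached through the carbonyl carbon. C3 carries two methyl groups and no hydrogen.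

Now set beside these the product, `CN(C)C(=O)[C@@H:1]1[S:7][N:9]=[CH:5][C:3]1(C)C`. It is drawn with a five-membered ring holding one sulfur, one nitrogen and three carbons. Reading the labels around that ring, two bonds form: C5-C3 and S7-C1. C5-N9 is drawn triple on the left and double on the right, and C3-C1 is drawn double on the left and single on the right. The carbon with the two methyl groups ends up bonded to C5, and the carbon with the dimethylamide group ends up bonded to S7.

As drawn, from left to right, this step is a 1,3-dipolar cycloaddition of a nitrile sulfide to an alkene.

To follow this along the path, we need two conventions. Unless something else is named, an energy here is an electronic energy at B3LYP-D3(BJ)/def2-SVP in the gas phase, and a barrier is counted from the complex of the two partners. Charges are IAO charges and bond orders are Wiberg bond orders in the IAO basis.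

Now look at the atoms of the two new bonds, C5 with C3 and S7 with C1: at 2% of the stretch of the path in which the bonds change the electronic energy at B3LYP-D3(BJ)/def2-SVP in the gas phase is 11.1 kcal/mol above the complex of the two partners, with C5-C3 at 2.58 Å (bond order 0.06), S7-C1 at 3.06 Å (0.05).

How high is the barrier on this path? The calculation gives a barrier of 16.1 kcal/mol in electronic energy above the complex of the two partners at B3LYP-D3(BJ)/def2-SVP in the gas phase. Beside it stands a barrier of 19.2 kcal/mol in electronic energy above the complex of the two partners at ωB97M-V/def2-TZVP//B3LYP-D3(BJ)/def2-SVP in the gas phase.

Where does the transition state lie? The transition state lies at 27% of the stretch of the path in which the bonds change, and judged by how far the bond changes have come, the transition state is early.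

In how many stages do the bonds change along the path? Along the path the bonds change in one stage.

For the two new bonds themselves, C5-C3 is half changed at 36% of the stretch of the path in which the bonds change, and S7-C1 is half changed at 48% of that stretch.

Take the same two pairs of atoms once more: at 27% of the stretch of the path in which the bonds change the electronic energy at B3LYP-D3(BJ)/def2-SVP in the gas phase is 16.1 kcal/mol above the complex of the two partners, with C5-C3 at 2.14 Å (bond order 0.32), S7-C1 at 2.90 Å (0.21).

At 27% of that stretch the path is not yet at its end: the energy there lies 45.7 kcal/mol above the minimum at the product end of the path. The calculation finds a -29.6 kcal/mol reaction energy in electronic energy between the minima at the two ends of the path at B3LYP-D3(BJ)/def2-SVP in the gas phase. This step's reaction energy is better taken from ωB97M-V/def2-TZVP, which on the same geometries gives -40.0 kcal/mol.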